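`N#CC[C:1](CC#N)=[S+:6][O-:3].C[C:4]#[C:7]Br>>C[C:4]1=[C:7](Br)[C:1](CC#N)(CC#N)[S:6][O:3]1`

`COC[C:1](COC)=[S+:6][O-:3].C[C:4]#[C:7]Br>>COC[C:1]1(COC)[S:6][O:3][C:4](C)=[C:7]1Br`

As drawn, from left to right, either reaction is a 1,3-dipolar cycloaddition of a sulfine (a thiocarbonyl oxide) to an alkyne.

The alkyne partner is identical in the cyanomethyl member and the methoxymethyl member: a bromoalkyne with the bromine on C7 and a methyl group on C4. The other partner in each is a sulfine, with C1 double-bonded to S6 and O3 attached to S6; the drawing puts a formal plus on S6 and a formal minus on O3. Two bonds form in both reactions: C1-C7 joins the sulfine carbon to the bromine-bearing alkyne carbon, and O3-C4 joins the sulfine oxygen to the methyl-bearing alkyne carbon. No bond is drawn as breaking. C1-S6 drops to a single bond, and C7-C4, a triple bond in the alkyne, is a double bond in the product. The one change between the members sits directly on C1, an atom that gains a bond: C1 carries two cyanomethyl groups in the cyanomethyl member and two methoxymethyl groups in the methoxymethyl member. Each of these groups joins C1 through a methylene, and that methylene carries the cyano or the methoxy group. Each product is a neutral five-membered ring of C1, S6, O3, C4 and C7, with both varied groups on C1.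

All barriers here are electronic energies from one level, B3LYP-D3(BJ)/def2-SVP; no structure is optimised anew in the solvent model: the geometries are the gas-phase ones; two barriers that lie 1.0 kcal/mol or less apart count as too close to call; a barrier means, for both members, the height above the separated molecules.

For the cyanomethyl member the barrier in the gas phase is 10.3 kcal/mol, for the methoxymethyl member it is 7.8 kcal/mol: the methoxymethyl member has the lower one, by 2.5 kcal/mol.

In a conductor-like polarizable continuum model of toluene, the cyanomethyl member has a barrier of 12.3 kcal/mol and the methoxymethyl member one of 9.8 kcal/mol: the methoxymethyl member has the lower one, by 2.5 kcal/mol.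

Set against the gas phase, the conductor-like model of toluene moves the cyanomethyl member's barrier by +2.0 kcal/mol and the methoxymethyl member's by +2.0 kcal/mol; the gap, the methoxymethyl member's barrier less the cyanomethyl member's, stays at -2.5 kcal/mol: no move, to the tenth.

Across 562 counted pairs of 457 reactions in this class, by size, the median move is 1.6 kcal/mol for a barrier and 0.2 kcal/mol for a gap, and eight gaps of ten move by 0.5 kcal/mol or less; the order that is called in the gas phase, in 276 pairs, stands in the conductor-like model of toluene in 243, is turned round in none and is too close to call in 33; the count holds this pair too.

For a further pair of this class, the estimate of the gap in the conductor-like model of toluene is the gap in the gas phase, to within 0.5 kcal/mol in eight cases of ten; against a gap's 0.2 kcal/mol, a barrier's own median move is 1.6 kcal/mol: twice as much or more; these numbers leave aside how near the continuum model comes to the truth.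

Here the gap moves by 0.0 kcal/mol and so lies within the 0.5 kcal/mol that eight of ten keep; and the order stands: the lower barrier is the methoxymethyl member's in the gas phase and in the conductor-like model of toluene.

How often such an estimate holds was counted on some computed cases of the class; for further cases it may hold less often.

Oxidised sulfur needs a larger basis than def2-SVP. The gas-phase barriers are better taken from ωB97M-V/def2-TZVP, which on the same geometries gives 20.9 kcal/mol for the cyanomethyl member and 18.5 kcal/mol for the methoxymethyl member.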